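Which bonds have to be made and broken in this step, `C[N-:6][N+:9]#[C:1]C(F)(F)F.FC(F)(F)[N:3]=[CH2:8]>>C[N:6]1[N:9]=[C:1](C(F)(F)F)[N:3](C(F)(F)F)[CH2:8]1`?

The step drawn here, read from left to right, is a 1,3-dipolar cycloaddition of a nitrile imine to an imine.

Two bonds have to be made, C1-N3 and N6-C8, and no atom pair on the left loses its bond outright. Take the left side one molecule at a time. The nitrile imine is an open chain in which N6 carries a formal negative charge and N9 a formal positive charge, and C1-N9 is drawn as a triple bond. A methyl group stands on N6 and a trifluoromethyl group stands on C1. The imine is the second molecule: N3-C8 is drawn as a double bond, C8 is a methylene end, and N3 bears a trifluoromethyl group.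

The right side is one neutral molecule, a ring of five atoms: N6, N9, C1, N3 and C8. Each end of the imine finds its own end of the nitrile imine. Nitrogen N3 bonds to carbon C1 in the new bond C1-N3, and carbon C8 bonds to nitrogen N6 in the new bond N6-C8, which closes the ring. C1-N9 drops to a double bond, and N3-C8 drops to a single bond. Both formal charges are gone from the drawing. In the ring, the two trifluoromethyl groups stand on the neighbouring atoms C1 and N3.

A reaction energy here is the product side's energy less the reactant side's, taken between the separate, relaxed molecules of the two sides; throughout this class two molecules become one; energies, geometries and harmonic frequencies alike come from B3LYP-D3(BJ)/def2-SVP, gas phase; free energies are for ideal gases at 298.15 K, each species at 1 atm. The correction of this step is +20.5 kcal/mol: its reaction energy is -63.2 kcal/mol in electronic energy and -42.7 kcal/mol in free energy. +17.2 kcal/mol is the entropy term by itself: two freely moving molecules have become one, which trades translation and rotation for vibration; the rest of the correction, +3.3 kcal/mol, is zero-point energy and thermal enthalpy. Over 22,021 computed steps of every class in which two molecules become one (up to 28 non-hydrogen atoms), the corrections centre on a median of +18.1 kcal/mol, with four in five between +16.1 kcal/mol and +19.7 kcal/mol; for a similar step of a class not counted here: add 18.1 kcal/mol to its electronic reaction energy; margin 2.0 kcal/mol. That count is mostly of cycloadditions, though, and a whole class of any kind can lie outside its margin, often at about 15 kcal/mol. Narrowed to this class (49 counted steps) the median correction is +19.2 kcal/mol and four in five fall between +18.1 kcal/mol and +20.5 kcal/mol; this step lies at the upper end of that range. To estimate the reaction energy in free energy of a further step of this class, add 19.2 kcal/mol to its electronic reaction energy and allow 1.3 kcal/mol, as far as that range reaches from the median; the two margins come from how far the corrections scatter; the error of the level itself is in neither. This step by the coarser rule: -45.1 kcal/mol, against -42.7 kcal/mol from the calculation, a gap of 2.4 kcal/mol, outside that rule's margin of 2.0 kcal/mol. By the class's median, -63.2 kcal/mol plus 19.2 kcal/mol, the estimate for this step is -44.0 kcal/mol: a gap of 1.3 kcal/mol to the computed -42.7 kcal/mol, inside the class's margin of 1.3 kcal/mol; the nearer estimate is the class's.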